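Which bonds change between which atoms in the step `Brc1ccc([CH2:9][OH:1])cc1.C[C:3](C(F)(F)F)=[O:4]>>Brc1ccc([CH:9]=[O:1])cc1.C[C@@H:3](C(F)(F)F)[OH:4]`, and what sits at the reacting atoms? In the alcohol `[OH:1][CH2:9]c1ccc(Br)cc1`, C9 carries O1, two hydrogens, one of them H9, and a benzene ring with a bromine para to C9, while O1 carries H1. In the ketone `C[C:3](=[O:4])C(F)(F)F`, C3 carries a methyl group and a trifluoromethyl group beside its double bond to O4.

The step drawn here, read from left to right, is an uncatalysed transfer of two hydrogens from an alcohol to a carbonyl group.

The alcohol gives up both hydrogens and the ketone takes them up. H9 passes from C9 to C3: H9-C9 breaks and H9-C3 forms. H1 passes from O1 to O4: O1-H1 breaks and H1-O4 forms. C9-O1 rises to a double bond, and this gives the aldehyde `[O:1]=[CH:9]c1ccc(Br)cc1`, in which C9 has three neighbours in place of four: the ring carbon, O1 and one hydrogen. O1 ends bonded to C9 alone. C3-O4 drops to a single bond, and this gives the product alcohol `C[C@H:3]([OH:4])C(F)(F)F`, in which C3 has four neighbours in place of three. These four are the methyl carbon, the trifluoromethyl carbon, H9 and O4, all different, and the drawing fixes one configuration at C3. O4 ends bonded to C3 and the former H1.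

One level serves throughout, B3LYP-D3(BJ)/def2-SVP, and the energies are electronic; the geometries are those optimised in the gas phase, and a solvent model enters by single-point energies on them; the zero of every barrier is the separated molecules. For this step a barrier of 14.3 kcal/mol in the gas phase stands beside one of 15.6 kcal/mol in a conductor-like polarizable continuum model of toluene, a shift of +1.3 kcal/mol with the change of medium. With 249 steps of this class counted, the shifts centre on a median of +1.4 kcal/mol, with eight of ten inside +1.0 kcal/mol to +1.7 kcal/mol; this step is one of the counted; it lies within that span. As for a further step of this class, add 1.4 kcal/mol to the value in the gas phase, and the result estimates that step's barrier in the conductor-like model of toluene, plus or minus 0.4 kcal/mol, the farthest that the span runs from its median; the margin is as wide as the shift scatters in the class and says nothing of a model's accuracy. For the step at hand, 14.3 kcal/mol plus 1.4 kcal/mol gives 15.7 kcal/mol; the barrier computed in the conductor-like model of toluene is 15.6 kcal/mol, and that leaves 0.1 kcal/mol, inside the margin; the barrier in the gas phase, left as it is, lies 1.3 kcal/mol from the value computed in the conductor-like model of toluene. On the same geometries the more reliable ωB97M-V/def2-TZVP gives this step a gas-phase barrier of 24.7 kcal/mol.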